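Let us start with what the forecaster can see, and what stays hidden from it. It sees the two drawn molecules, the bonds that change, and the question asked; it sees no number at all. Here is the whole step as drawn: `F[C:1]([CH:5]=[CH2:7])=[CH2:4].O=C1C=C(F)C(=O)[CH:3]=[CH:6]1>>O=C1C=C(F)C(=O)[C@@H:3]2[CH2:4][C:1](F)=[CH:5][CH2:7][C@H:6]12`. To fix the names, partner A is `[CH2:7]=[CH:5][C:1](=[CH2:4])F`, which bears C1, C4, C5 and C7, and partner B is `O=C1[CH:6]=[CH:3]C(=O)C(F)=C1`, which bears C3 and C6.

We can read the drawing ourselves. In partner A the fluorine sits on C1, an inner carbon of the four-carbon chain, and the two ends of that chain are C4 and C7. In partner B the reacting carbons C3 and C6 each stand next to a carbonyl carbon, and the ring fluorine sits on the other carbon-carbon double bond of the ring. C7-C6 forms and C4-C3 forms. C5-C1 rises to a double bond. C7-C5, C1-C4 and C6-C3 each drop to a single bond. The six reacting atoms form a ring of six at the transition state, and its shape is endo.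

Now the reasoning from the structures alone. The forecaster reasoned that partner B is hungry for electrons, with carbonyl groups at both ends of its reacting double bond and a ring fluorine that should pull further. It thought that the fluorine on C1 would push some density toward the neighbouring end C4. From that polarisation the forecaster expected C4-C3 to be the tighter of the two new contacts at the saddle point, and it expected C7-C6 to be the longer one. For the barrier, the forecaster argued that the two partners should suit each other in polarity, that the fluorine on partner A would take a little reactivity away, and that the fluorine on partner B would give a little back. As for the place of the saddle point on the path, the forecaster pictured new bonds that are still long beside a four-carbon chain that would already be reshaping toward the product ring, and it guessed a central transition state.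

We turn to the calculation, and we begin with geometry. The optimised saddle point has a single imaginary frequency of 441i cm-1, and the path has a single stage. We look at the bond from the unsubstituted end of partner A and find C7-C6 measuring 2.21 Å at the transition state. The forecast of 2.40 Å for C7-C6 came out 0.19 Å too long. At the other end, next to the fluorine-bearing carbon, the structure shows C4-C3 measuring 2.27 Å. On this second distance, the forecast of 2.21 Å for C4-C3 came out 0.06 Å too short, which counts as a hit. Still, the guess that C4-C3 would be the tighter of the two contacts does not hold: it is slightly the longer one. For scale, the finished ring has C7-C6 measuring 1.53 Å at the product end of the path and C4-C3 measuring 1.54 Å.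

How do the two partners talk to each other electronically? A word on terms: by bond order is meant the Wiberg bond order in the IAO basis, by charge the IAO charge, at B3LYP-D3(BJ)/def2-SVP. At the frontier orbitals, the gap from the HOMO of partner A to the LUMO of partner B at B3LYP-D3(BJ)/def2-SVP, 2.8 eV, is smaller than the gap from the HOMO of partner B to the LUMO of partner A at B3LYP-D3(BJ)/def2-SVP, 6.5 eV. In keeping with that direction of flow, partner A has given up 0.17 e of charge at the transition state.

What does the climb cost? The convention comes here, once: the level is ωB97M-V/def2-TZVP//B3LYP-D3(BJ)/def2-SVP in the gas phase and the energies are given in electronic energy, unless something else is named; a barrier is counted from the separated molecules. We can split the cost between the two partners, where the electronic distortion energy of partner A at B3LYP-D3(BJ)/def2-SVP in the gas phase, 20.9 kcal/mol, is larger than that of partner B, 9.5 kcal/mol. Against this stands an electronic interaction energy of -22.4 kcal/mol between the two distorted partners at the transition state at B3LYP-D3(BJ)/def2-SVP in the gas phase. For the climb itself the calculation gives an 8.1 kcal/mol barrier in electronic energy above the separated molecules at B3LYP-D3(BJ)/def2-SVP in the gas phase. Next to it we write down a 14.7 kcal/mol barrier in electronic energy above the separated molecules at ωB97M-V/def2-TZVP//B3LYP-D3(BJ)/def2-SVP in the gas phase. The blind forecast of 16.5 kcal/mol for the barrier in electronic energy above the separated molecules at ωB97M-V/def2-TZVP//B3LYP-D3(BJ)/def2-SVP in the gas phase came out 1.8 kcal/mol too high, which counts as a hit. Beyond the saddle point the path ends in the bicyclic product, with a reaction energy in electronic energy between the separate, relaxed molecules of the two sides at ωB97M-V/def2-TZVP//B3LYP-D3(BJ)/def2-SVP in the gas phase that comes to -44.9 kcal/mol.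

The remaining question is how far along the saddle point lies. For the two new bonds, the bond order of C7-C6 at the transition state, 0.36, and that of C4-C3, 0.33, are about the same. Measured against the product, on average the two forming bonds stand at 34% of their change in bond order at the transition state. In the old pi framework we read a bond order of 1.34 for C5-C1, with a bond order of 1.48 for C7-C5 and a bond order of 1.45 for C1-C4. As to the position on the path, the blind forecast that the transition state would be central does not hold: this is an early transition state.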